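Start with what is drawn. The three-atom molecule `[CH:2]#[N+:5][CH2-:3]` has two carbon ends on either side of a positively charged nitrogen, N5. C2 is a bare end with one hydrogen, joined to N5 by a triple bond as drawn, and C3 is a methylene end with the formal negative charge. The other molecule, `C[C:8](C)=[CH:6][N+](=O)[O-]`, is an alkene with two unlike ends. C6 carries a nitro group and one hydrogen, and C8 carries two methyl groups and no hydrogen.

Each end of the three-atom molecule can meet either end of the alkene, and that gives a fork. Path 1 is drawn as `[CH:2]#[N+:5][CH2-:3].C[C:8](C)=[CH:6][N+](=O)[O-]>>C[C:8]1(C)[CH:2]=[N:5][CH2:3][C@H:6]1[N+](=O)[O-]`: C2-C8 forms and C3-C6 forms, and the product is `CC1(C)C=NC[C@H]1[N+](=O)[O-]`. Path 2 is drawn as `[CH:2]#[N+:5][CH2-:3].C[C:8](C)=[CH:6][N+](=O)[O-]>>C[C:8]1(C)[CH2:3][N:5]=[CH:2][C@H:6]1[N+](=O)[O-]`: C2-C6 forms and C3-C8 forms, and the product is `C[C:8]1(C)[CH2:3][N:5]=[CH:2][C@H:6]1[N+](=O)[O-]`. On both paths C6-C8 drops to a single bond. Either way a five-membered ring closes, with one carbon-nitrogen double bond in it. The two products differ in what stands next to what. In the product of path 1, the carbon with the two methyl groups is bonded to C2, and the carbon with the nitro group is bonded to the ring methylene C3. In the product of path 2 those neighbours are swapped: C6 is bonded to C2 and C8 to C3.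

The forecaster reasoned that C3 would be the electron-rich end of the dipole and C2 the electrophilic end. It reasoned that the nitro group would make C6 the carbon to take on negative charge, and that C8 would be the acceptor site for a nucleophile. The forecaster judged that the best match would pair C3 with C8 and C2 with C6. That pairing would be path 2, with the two charge flows reinforcing each other. Path 1 would force C3 onto C6 and C2 onto C8, and that pairing would be mismatched. The forecaster expected that path 2 would have the lower barrier, and that the two methyl groups on C8 would trim the gap somewhat.

What follows is electronic energy at ωB97M-V/def2-TZVP on geometries from B3LYP-D3(BJ)/def2-SVP in the gas phase, with each barrier counted from the separated molecules, wherever nothing else is named. Now the barriers. The blind forecast that path 2 would have the lower barrier does not hold: the barrier in electronic energy above the separated molecules at ωB97M-V/def2-TZVP//B3LYP-D3(BJ)/def2-SVP in the gas phase on path 1, 3.3 kcal/mol, is lower than that on path 2, 6.6 kcal/mol. The blind forecast of 4.0 kcal/mol for the gap by which path 2 would lie below the other, both barriers taken in electronic energy above the separated molecules at ωB97M-V/def2-TZVP//B3LYP-D3(BJ)/def2-SVP in the gas phase, came out 7.3 kcal/mol too large.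

Path 1 is favoured over path 2, of the paths computed. In the calculation, the barrier in electronic energy above the separated molecules at ωB97M-V/def2-TZVP//B3LYP-D3(BJ)/def2-SVP in the gas phase of path 1 lies 3.3 kcal/mol below that of path 2. Next come the two products. The reaction energy in electronic energy between the separate, relaxed molecules of the two sides at ωB97M-V/def2-TZVP//B3LYP-D3(BJ)/def2-SVP in the gas phase on path 2, -74.6 kcal/mol, is higher than that on path 1, -75.7 kcal/mol.

What do the two transition states look like? By bond order is meant the Wiberg bond order in the IAO basis, by charge the IAO charge, at B3LYP-D3(BJ)/def2-SVP. The transition state is early in both paths. The two paths are about the same in the mean share of their change in bond order that the two forming bonds have made and the charge on C2, all at the transition state.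

The next question is how evenly the two new bonds come along on each path. The synchronicity at the transition state of path 1, 0.63, is smaller than that at the transition state of path 2, 0.84. At the transition state of path 1, C2-C8 is further along than C3-C6.

Then the charges at C3, C6 and C8, one path beside the other. Path 1 shows a charge of -0.21 e on C3 at the transition state of path 1, a charge of -0.19 e on C6 and a charge of 0.08 e on C8. Path 2 shows a charge of -0.23 e on C3 at the transition state of path 2, a charge of -0.14 e on C6 and a charge of 0.03 e on C8.

A second pair of barriers stands beside the first. The barrier in electronic energy above the separated molecules at B3LYP-D3(BJ)/def2-SVP in the gas phase on path 1, 0.5 kcal/mol, is lower than that on path 2, 3.8 kcal/mol.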